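Read the groups at the reacting atoms straight off the drawing: `CC(=O)[N-:1]/[N+:9](C)=[N:5]/C.C[Se][CH:3]=[CH2:6]>>C[Se][C@@H:3]1[N:1](C(C)=O)[N:9](C)[N:5](C)[CH2:6]1`. The step drawn here, read from left to right, is a 1,3-dipolar cycloaddition of an azimine to an alkene. In the azimine, N1 carries an acetyl group and the formal negative charge. N9, the middle nitrogen, carries a methyl group and the formal positive charge, and a double bond joins it to N5. N5 carries a methyl group of its own. The other partner is a small alkene: C3 carries a methylseleno group and one hydrogen, and C6 is the methylene end with two hydrogens. The product side holds one neutral molecule, a saturated ring of five atoms, made up of three nitrogens and two carbons. Two new bonds close that ring: N5-C6 forms, and N1-C3 forms. N5-N9 drops to a single bond, and C6-C3 drops to a single bond. No bond breaks in the drawing. The formal charges on N1 and N9 are gone in the product. C3 is a stereocentre in the product, with selenium, N1, C6 and one hydrogen on it. C6 is now a methylene group between N5 and C3. The two levels differ in how the energy is computed, not in the structures: the geometries are those of B3LYP-D3(BJ)/def2-SVP; all energies are electronic energies in the gas phase; a reaction energy is the difference between the separate, relaxed molecules of the two sides. At M06-2X/def2-TZVP this step's reaction energy is -44.7 kcal/mol; at ωB97M-V/def2-TZVP it is -46.8 kcal/mol: a shift of -2.1 kcal/mol. Within the class, over 232 counted steps, the median shift is -2.1 kcal/mol, with eight of ten between -2.6 kcal/mol and -1.2 kcal/mol; this step, one of those counted, lies inside that span. As to a further step of the class, the reaction energy at ωB97M-V/def2-TZVP is estimated as the one at M06-2X/def2-TZVP less 2.1 kcal/mol, with a margin of 0.9 kcal/mol (how far that span reaches from its median); the margin tells how well the one level can stand in for the other in this class, not how accurate either is. Worked on this step, -44.7 kcal/mol less 2.1 kcal/mol makes -46.8 kcal/mol: the value at ωB97M-V/def2-TZVP, to the tenth.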